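`CC(=O)[CH:3]=[N+:7]=[N-:6].COC[C:2]1=[CH:5]CCC1`

Question: what barrier and reaction energy does this step have at each level of theory applied to a single set of optimised structures, and how far do the numbers differ from level to level?

On one side, C3 carries a hydrogen and an acetyl group and is double-bonded to N7, which is joined to the terminal N6. On the other side, C2 and C5 are the two alkene carbons of a five-membered ring; C2 bears a methoxymethyl group and C5 bears a hydrogen. The step as drawn is `CC(=O)[CH:3]=[N+:7]=[N-:6].COC[C:2]1=[CH:5]CCC1>>COC[C@:2]12CCC[C@H:5]1[C@@H:3](C(C)=O)[N:7]=[N:6]2`. As drawn, from left to right, this step is a 1,3-dipolar cycloaddition of a diazo compound to an alkene. Reading the two sides against each other, C3-C5 forms and N6-C2 forms. C3-N7 drops to a single bond, and C5-C2 drops to a single bond. At the saddle point the reacting atoms form a ring of five atoms, and the carbonyl group on C3 is s-trans.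

The saddle point and the minima on both sides were optimised at B3LYP-D3(BJ)/def2-SVP in gas phase, and every other level named here is a single point on those geometries. Two questions are open. How high is the barrier at the geometry's own level, and what does the reaction energy come to there? What does each other level give for the same two quantities?

Energies are given in electronic energy at B3LYP-D3(BJ)/def2-SVP in the gas phase and a barrier is counted from the separated molecules, unless something else is named. The calculation assigns this step a barrier of 14.3 kcal/mol above the separated molecules, in electronic energy at B3LYP-D3(BJ)/def2-SVP in the gas phase. Between the two sides stands a reaction energy that comes to -28.7 kcal/mol between the separate, relaxed molecules of the two sides, in electronic energy at B3LYP-D3(BJ)/def2-SVP in the gas phase.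

What remains when the dispersion term is left out? The answer for the barrier is a barrier of 25.0 kcal/mol above the separated molecules, in electronic energy at B3LYP/def2-SVP//B3LYP-D3(BJ)/def2-SVP in the gas phase. The matching figure for the two sides is a reaction energy that comes to -19.2 kcal/mol between the separate, relaxed molecules of the two sides, in electronic energy at B3LYP/def2-SVP//B3LYP-D3(BJ)/def2-SVP in the gas phase. At B3LYP-D3(BJ)/def2-SVP, in electronic energy, the D3(BJ) dispersion term lowers the barrier, counted from the separated molecules, by 10.7 kcal/mol.

What happens when the dispersion term stays and the basis set is exchanged? Here the step has a barrier of 13.2 kcal/mol above the separated molecules, in electronic energy at B3LYP-D3(BJ)/6-31G(d)//B3LYP-D3(BJ)/def2-SVP in the gas phase. For the two sides there is a reaction energy that comes to -30.3 kcal/mol between the separate, relaxed molecules of the two sides, in electronic energy at B3LYP-D3(BJ)/6-31G(d)//B3LYP-D3(BJ)/def2-SVP in the gas phase. With B3LYP-D3(BJ)/def2-SVP as the reference, B3LYP-D3(BJ)/6-31G(d)//B3LYP-D3(BJ)/def2-SVP gives a barrier, counted from the separated molecules, that is 1.1 kcal/mol lower, in electronic energy in the gas phase.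

The next functional brings its own basis set, and with it comes a barrier of 17.2 kcal/mol above the separated molecules, in electronic energy at PBE0-D3(BJ)/def2-TZVP//B3LYP-D3(BJ)/def2-SVP in the gas phase. The two sides are separated by a reaction energy that comes to -31.4 kcal/mol between the separate, relaxed molecules of the two sides, in electronic energy at PBE0-D3(BJ)/def2-TZVP//B3LYP-D3(BJ)/def2-SVP in the gas phase. With B3LYP-D3(BJ)/def2-SVP as the reference, PBE0-D3(BJ)/def2-TZVP//B3LYP-D3(BJ)/def2-SVP gives a barrier, counted from the separated molecules, that is 2.9 kcal/mol higher, in electronic energy in the gas phase.

One functional remains, taken with two basis sets. The basis set already used for the geometry comes with a barrier of 17.5 kcal/mol above the separated molecules, in electronic energy at ωB97X-D/def2-SVP//B3LYP-D3(BJ)/def2-SVP in the gas phase. Its figure for the two sides is a reaction energy that comes to -36.7 kcal/mol between the separate, relaxed molecules of the two sides, in electronic energy at ωB97X-D/def2-SVP//B3LYP-D3(BJ)/def2-SVP in the gas phase. With B3LYP-D3(BJ)/def2-SVP as the reference, ωB97X-D/def2-SVP//B3LYP-D3(BJ)/def2-SVP gives a barrier, counted from the separated molecules, that is 3.2 kcal/mol higher, in electronic energy in the gas phase.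

The remaining basis set gives this step a barrier of 21.3 kcal/mol above the separated molecules, in electronic energy at ωB97X-D/def2-TZVP//B3LYP-D3(BJ)/def2-SVP in the gas phase. On the same pair of sides there is a reaction energy that comes to -30.2 kcal/mol between the separate, relaxed molecules of the two sides, in electronic energy at ωB97X-D/def2-TZVP//B3LYP-D3(BJ)/def2-SVP in the gas phase. With B3LYP-D3(BJ)/def2-SVP as the reference, ωB97X-D/def2-TZVP//B3LYP-D3(BJ)/def2-SVP gives a barrier, counted from the separated molecules, that is 7.0 kcal/mol higher, in electronic energy in the gas phase.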